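I start with the left partner, `COC(=O)C[C:8]#[N+:3][S-:2]`. C8 carries a methylene group, and that methylene leads on to a methyl ester. C8 is also joined to N3, and S2 sits at the end of the chain. N3 bears the positive charge and S2 the negative one. The right partner is `c1coc([C:5]#[CH:1])c1`. C5 bears a furan ring, joined through the ring carbon next to the furan oxygen, and C1 is the end of the alkyne, with one hydrogen. The product is `COC(=O)C[c:8]1[n:3][s:2][cH:1][c:5]1-c1ccco1`. Reading across, I see two new bonds: C8-C5 forms and S2-C1 forms. C8-N3 and C5-C1 are drawn triple on the left and stand as ring bonds on the right. The methylene stays on C8 and the furan stays on C5.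

As drawn, from left to right, this step is a 1,3-dipolar cycloaddition of a nitrile sulfide to an alkyne.

Before any number, I take the forecaster's reading of the structures. The forecaster reasoned that a nitrile sulfide would be a high-energy dipole with a small frontier orbital gap. It judged that the ester-bearing methylene would do little to that dipole. It expected the furan to polarise the alkyne. It reasoned that early, uneven bond formation should keep the barrier down. The forecaster expected a price for lost translational and rotational freedom and for bending two linear partners. It also expected a strongly negative reaction energy. It argued that a high-energy dipole and a triple bond would be traded for two single bonds and a ring conjugated to the furan. It thought that nothing of comparable stabilization would be lost.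

I need an energy now. What follows is electronic energy at ωB97M-V/def2-TZVP on geometries from B3LYP-D3(BJ)/def2-SVP in the gas phase wherever nothing else is named, with each barrier counted from the separated molecules. The calculation gives a barrier in electronic energy above the separated molecules at ωB97M-V/def2-TZVP//B3LYP-D3(BJ)/def2-SVP in the gas phase that comes to 6.8 kcal/mol. The blind forecast of 12.0 kcal/mol for the barrier in electronic energy above the separated molecules at ωB97M-V/def2-TZVP//B3LYP-D3(BJ)/def2-SVP in the gas phase lies 5.2 kcal/mol over the calculated value.

Next I ask where the count starts. Counting from the complex, I get a barrier in electronic energy above the complex of the two partners at ωB97M-V/def2-TZVP//B3LYP-D3(BJ)/def2-SVP in the gas phase that comes to 16.5 kcal/mol. I put the same question to the functional that made the geometries. Counted from the complex of the two partners the barrier in electronic energy at B3LYP-D3(BJ)/def2-SVP in the gas phase is 12.2 kcal/mol higher than counted from the separated molecules. Keep basis-set superposition in mind: with a double-zeta basis, partners that sit close use each other's basis functions, so the complex and the saddle point both come out a few kcal/mol too low relative to the separated molecules.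

Now I keep the structures fixed and change only the method. With the saddle point and the minima on both sides kept as optimised at B3LYP-D3(BJ)/def2-SVP, the barrier in electronic energy above the separated molecules in the gas phase comes to 2.1 kcal/mol at B3LYP-D3(BJ)/def2-SVP, 13.1 kcal/mol at B3LYP/6-31G(d), 5.8 kcal/mol at B3LYP-D3(BJ)/def2-TZVP, 5.3 kcal/mol at PBE0-D3(BJ)/def2-TZVP and 6.8 kcal/mol at ωB97M-V/def2-TZVP. I take the shifts one at a time. Going from B3LYP-D3(BJ)/def2-SVP to B3LYP/6-31G(d)//B3LYP-D3(BJ)/def2-SVP, in electronic energy in the gas phase, raises the barrier, counted from the separated molecules, by 11.0 kcal/mol. Next, going from B3LYP-D3(BJ)/def2-SVP to B3LYP-D3(BJ)/def2-TZVP//B3LYP-D3(BJ)/def2-SVP, in electronic energy in the gas phase, raises the barrier, counted from the separated molecules, by 3.7 kcal/mol. Then, going from B3LYP-D3(BJ)/def2-SVP to PBE0-D3(BJ)/def2-TZVP//B3LYP-D3(BJ)/def2-SVP, in electronic energy in the gas phase, raises the barrier, counted from the separated molecules, by 3.2 kcal/mol.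

That leaves where the step ends. The path has a reaction energy in electronic energy between the minima at the two ends of the path at ωB97M-V/def2-TZVP//B3LYP-D3(BJ)/def2-SVP in the gas phase that comes to -81.6 kcal/mol. The geometry's own method gives a reaction energy in electronic energy between the minima at the two ends of the path at B3LYP-D3(BJ)/def2-SVP in the gas phase that comes to -73.5 kcal/mol. The two sides show a reaction energy in electronic energy between the separate, relaxed molecules of the two sides at ωB97M-V/def2-TZVP//B3LYP-D3(BJ)/def2-SVP in the gas phase that comes to -91.4 kcal/mol. The blind forecast of -74.0 kcal/mol for the reaction energy in electronic energy between the separate, relaxed molecules of the two sides at ωB97M-V/def2-TZVP//B3LYP-D3(BJ)/def2-SVP in the gas phase lies 17.4 kcal/mol over the calculated value.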